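`Cl[C:9]#[N+:8][O-:3].C[C:5](C)=[CH:1]C=O>>C[C:5]1(C)[C:9](Cl)=[N:8][O:3][C@H:1]1C=O`

`Cl[C:9]#[N+:8][O-:3].C[C:5](C)=[CH:1]Cl>>C[C:5]1(C)[C:9](Cl)=[N:8][O:3][C@H:1]1Cl`

Read from left to right, both reactions drawn here are of one class: each is a 1,3-dipolar cycloaddition of a nitrile oxide to an alkene.

The single change between the two structures lies on C1 of the alkene: the formyl member carries a formyl group there, the chloro member a chlorine atom. All else in the drawings is common to both. The first reactant is a nitrile oxide, a chain of C9, N8 and O3 with a positive charge on N8, a negative charge on O3 and a chlorine atom on C9. The second reactant is an alkene with the double bond C5-C1; C5 bears two methyl groups, and C1 bears one hydrogen besides the varied group. In both reactions two bonds form, C9-C5 and O3-C1, and no bond breaks in the drawing. C5-C1 drops to a single bond, and C9-N8, drawn triple in the nitrile oxide, is drawn double in the product. The varied group stands directly on C1, an atom that gains a bond, and its own atoms are outside the reacting set. Each product is a five-membered ring of O3, N8, C9, C5 and C1, in which neither N8 nor O3 carries a formal charge and C1 bears the varied group.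

The energies at both levels rest on the geometries optimised at B3LYP-D3(BJ)/def2-SVP; for either member a barrier is the height above the separated molecules; the numbers compared are electronic energies in the gas phase; a gap is called only where it is larger than 1.0 kcal/mol.

The barriers at M06-2X/def2-TZVP are 13.2 kcal/mol for the formyl member and 16.0 kcal/mol for the chloro member; the formyl member's is the lower by 2.8 kcal/mol.

At ωB97M-V/def2-TZVP the barrier is 10.2 kcal/mol for the formyl member and 12.9 kcal/mol for the chloro member, a gap of 2.7 kcal/mol with the formyl member as the lower.

The formyl member's barrier moves by -3.0 kcal/mol from M06-2X/def2-TZVP to ωB97M-V/def2-TZVP, the chloro member's by -3.1 kcal/mol: the gap (the chloro member's barrier less the formyl member's) goes from +2.8 kcal/mol to +2.7 kcal/mol and so moves by 0.1 kcal/mol.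

With 865 pairs of 961 reactions of this class counted, the same change of level moves a barrier by 3.1 kcal/mol in the median and a pair's gap by 0.2 kcal/mol, sizes without sign; eight of ten gaps move by 0.6 kcal/mol or less; the order that is called at M06-2X/def2-TZVP, in 479 pairs, stands at ωB97M-V/def2-TZVP in 462, is turned round in none and is too close to call in 17; this pair is among those counted.

As for a further pair of this class, what the gap is at M06-2X/def2-TZVP serves as the estimate at ωB97M-V/def2-TZVP, and eight of ten stay within 0.6 kcal/mol of that; against a gap's 0.2 kcal/mol, a barrier's own median move is 3.1 kcal/mol: twice as much or more; these numbers leave aside how near either level comes to the truth.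

Here the gap moves by 0.1 kcal/mol, which is within the allowance of 0.6 kcal/mol; the formyl member has the lower barrier at M06-2X/def2-TZVP and at ωB97M-V/def2-TZVP alike: the order holds.

How often such an estimate holds was counted on some computed cases of the class; for further cases it may hold less often.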